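`C[B:3](C)[C@H:9]1[CH:5]=[CH:4][CH:2]=[C:6]1Br>>C[B:3](C)[C@@H:5]1[CH:9]=[C:6](Br)[CH:2]=[CH:4]1`

`C[B:3](C)[C@@H:9]1[CH:5]=[CH:4][CH:2]=[C:6]1c1ccccc1>>C[B:3](C)[C@H:5]1[CH:9]=[C:6](c2ccccc2)[CH:2]=[CH:4]1`

The pair shown is made of two reactions of a single class: from left to right as drawn, a [1,5]-sigmatropic shift of a boryl group around a cyclopentadiene ring each time.

The single change between the two structures is the group on C6: a bromine atom in the bromo member, a phenyl ring in the phenyl member. Around the ring of each cyclopentadiene the atoms run C9, C5, C4, C2, C6 and back to C9. The left-hand side of each reaction carries a dimethylboryl group, with its boron atom B3 on C9, the saturated ring carbon, which also bears a hydrogen. The right-hand side is an isomer in which B3 stands on C5, and C5 is the saturated ring carbon, bearing a hydrogen. In both reactions B3-C5 forms and B3-C9 breaks. C9-C6 rises to a double bond, and C4-C2 rises to a double bond. C5-C4 drops to a single bond, and C2-C6 drops to a single bond. The changed group sits on C6 on both sides, an atom shared by C9-C6 and C2-C6. On the left-hand side, C6 is the direct ring neighbour of the boron-bearing carbon C9. On the right-hand side, C9 separates C6 from the boron-bearing carbon C5.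

The reaction energies compared come from the single level B3LYP-D3(BJ)/def2-SVP, for the gas phase; a difference of 1.0 kcal/mol or less is too close to call; above that, the lower reaction energy is the more negative or less positive one; right-hand side less left-hand side, taken between the reactant and the product, each at its lowest located minimum: that is either member's reaction energy; reactants and products keep the structures optimised at B3LYP-D3(BJ)/def2-SVP, where their harmonic frequencies are computed as well; a molecule's zero-point-corrected energy takes in, beside the electronic energy, the energy that its harmonic vibrations keep at absolute zero. The reaction energies in electronic energy are 1.3 kcal/mol (the bromo member) and 2.4 kcal/mol (the phenyl member); the bromo member's reaction energy is the lower of the two, by 1.1 kcal/mol. In the zero-point-corrected energy, 1.2 kcal/mol is computed as the reaction energy of the bromo member, 2.3 kcal/mol as that of the phenyl member; the bromo member's reaction energy is the lower of the two, by 1.1 kcal/mol. Run the phenyl member's reaction forwards and the bromo member's backwards, on paper: the energy of that exchange is the phenyl member's reaction energy less the bromo member's. On going from electronic energy to the zero-point-corrected energy the reaction energy of the bromo member shifts by -0.1 kcal/mol, the one of the phenyl member by -0.1 kcal/mol; the difference is +1.1 kcal/mol both times: unchanged to the tenth. For this class the count runs over 65 pairs, which draw on 50 reactions: signs aside, the median is 0.1 kcal/mol for a reaction energy's shift and 0.1 kcal/mol for a difference's change, and 0.3 kcal/mol bounds the change in eight pairs out of ten; 47 pairs can be ranked in electronic energy, and in the zero-point-corrected energy the ranking is unchanged in 47, reversed in none and lost, as too close, in none; this pair is part of that count. Given a further pair from this class, the difference in electronic energy is kept as the estimate in the zero-point-corrected energy, with 0.3 kcal/mol either way covering eight cases out of ten; in 47 of the 47 ranked pairs the lower member stays the same; in this class one reaction energy alone shifts no more than a difference changes: 0.1 kcal/mol against 0.1 kcal/mol in the median; the counts compare one setting with the other and give no verdict on the harmonic treatment. The rule holds exactly here: the difference is the same to the tenth at both settings; in electronic energy as in the zero-point-corrected energy, the lower reaction energy belongs to the bromo member.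

How often such an estimate holds was counted on some computed cases of the class; for further cases it may hold less often.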